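Start with what hangs on the reacting atoms in `O=[c:2]1[o:5][c:1](-c2ccc(C(F)F)s2)[n:4][s:6]1>>O=[C:2]=[O:5].FC(F)c1ccc([C:1]#[N+:4][S-:6])s1`. C1 carries a thiophene, joined through a carbon next to the thiophene sulfur, and the carbon on the other side of that sulfur bears a difluoromethyl group. C2 carries an exocyclic carbonyl oxygen, unlabelled in the drawing. N4, O5 and S6 carry nothing beyond their ring neighbours: N4 stands between C1 and S6, O5 between C1 and C2, and S6 between N4 and C2.

The reactant `O=[c:2]1[o:5][c:1](-c2ccc(C(F)F)s2)[n:4][s:6]1` is a five-membered heterocycle. Going round it from the carbonyl carbon, the atoms run C2, O5, C1, N4, S6 and back to C2. The thiophene carbon on C1 and the carbonyl oxygen on C2 are the two groups pointing out of this ring in the drawing, with O5 as the atom that links their two carbons.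

As drawn, from left to right, this step is a loss of carbon dioxide from a 1,3,4-oxathiazol-2-one to a nitrile sulfide.

Now the bonds, read from the two sides of the arrow. Two ring bonds break: C1-O5 and S6-C2. Breaking both divides the ring into two pieces of chain, and one molecule becomes two.

One fragment is C2 with O5 and the carbonyl oxygen. That is `O=[C:2]=[O:5]`, carbon dioxide, and in it C2-O5 rises to a double bond.

The other fragment is the chain C1, N4, S6, still carrying the thiophene with its difluoromethyl group on C1. That is `FC(F)c1ccc([C:1]#[N+:4][S-:6])s1`. In this product C1-N4 is drawn as a triple bond, N4 has a formal positive charge and S6 a formal negative charge. S6 is now a terminal atom, bonded to N4 alone, and C1 has the thiophene carbon and N4 as its two neighbours.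

The thiophene ring and the difluoromethyl group are drawn alike on both sides of the arrow, and none of their atoms has a label.

How far a bond has come means the share that it has made of its change in Wiberg bond order between the path's two ends; energies are electronic, at B3LYP-D3(BJ)/def2-SVP, in the gas phase, counted from the minimum at the reactant end of the path. The barrier comes to 34.6 kcal/mol, the reaction energy to +7.9 kcal/mol. The saddle point in numbers: C1-O5 2.03 Å (bond order 0.28) and S6-C2 2.22 Å (bond order 0.51). The 237 steps of its class, computed alike, have a median of 62% for how far the two breaking bonds have come at the saddle point, and eight of ten lie between 61% and 63%; here it is 62% on the mean: this step lies at that median. These steps split at their median reaction energy, +8.3 kcal/mol: the less uphill half has its saddle points at a median of 62%, the other half at 62%: within a point of each other: in this class the two halves do not part; this step is of the less uphill half. Three classes, computed alike and ordered by their median reaction energies, each with that median and, behind it, the median of how far the bonds have come at its saddle points: a 1,3-dipolar cycloaddition of an azomethine ylide to an alkyne, 131 steps: -67.7 kcal/mol, 20%; a 6 pi electrocyclic ring closure, 176 steps: -22.7 kcal/mol, 40%; this step's class, 237 steps: +8.3 kcal/mol, 62%. In 100 of every 100 steps of this step's class the bond that stands in C1-O5's place is further along at the saddle point than the one in S6-C2's, in 0 the other way round; in 0 the two are level or no call can be made; in this step C1-O5 is the further along. A next step of this step's class has one point to allow for around the class's median: eight of ten or more of its steps keep within that. On the same geometries the more reliable ωB97M-V/def2-TZVP gives this step a barrier of 43.1 kcal/mol and a reaction energy of +18.3 kcal/mol. At ωB97M-V/def2-TZVP the median reaction energy for this step's class would be about +17 kcal/mol in place of +8.3 kcal/mol.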